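Question: describe the elementary step `[H]/N=[C-:1]/[NH+:9]=[C:4](/C)[CH:5](C)[CH3:3]>>[H]/N=[C:1](/[NH:9]/[C:4](C)=[CH:5]\C)[CH3:3]` from its structures, locate its transition state and give its barrier.

Where on the way from C5 to C1 is the migrating methyl group when the energy reaches its top?

Start with the drawn reactant, `[H]/N=[C-:1]/[NH+:9]=[C:4](/C)[CH:5](C)[CH3:3]`. C1 carries a formal negative charge and is bonded to the imine nitrogen on one side and to N9 on the other. N9 carries the formal positive charge and is drawn with a double bond to C4. C4 bears a methyl group and C5, and C5 in turn carries a hydrogen, one methyl group that stays, and the methyl carbon C3. In the product, `[H]/N=[C:1](/[NH:9]/[C:4](C)=[CH:5]\C)[CH3:3]`, C3 sits on C1. The bookkeeping is short. C3-C1 forms and C3-C5 breaks. Around this shift the drawn bonds rearrange. C4-C5 rises to a double bond and N9-C4 drops to a single bond. The product is drawn with no formal charges. The methyl group passes from one end of the chain C5, C4, N9, C1 to the other.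

How long are the two bonds to C3 at the saddle point? The breaking bond starts from a C3-C5 distance of 1.54 Å at the reactant end of the path. In the optimised structure, C3-C1 at the transition state, 2.26 Å, is longer than C3-C5, 2.02 Å. The forming bond ends as a C3-C1 distance of 1.51 Å at the product end of the path.

How much bonding does C3 keep to either carbon? In what comes next, by bond order is meant the Wiberg bond order in the IAO basis, by charge the IAO charge, at B3LYP-D3(BJ)/def2-SVP. The calculation finds C3-C1 with a bond order of 0.37 at the transition state and C3-C5 with a bond order of 0.55. The chain between them shows C4-C5 with a bond order of 1.33 and N9-C4 with a bond order of 1.24.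

Where does that place the saddle point between the two minima? Over both bonds to C3, the two forming and breaking bonds have made 40% of their change in bond order on average. By this measure the transition state is central, and the path runs in one stage.

Does C1 keep its negative charge while the methyl group arrives? The computed values are a charge of -0.13 e on C1 at the reactant end of the path and a charge of 0.10 e on C1 at the transition state.

What motion carries the molecule over the top? The saddle point has a single imaginary frequency of 638i cm-1, and of the stretching of the two forming and breaking bonds in the imaginary mode, C3-C5 makes up 80%.

How high is the climb, and where does the step end? For this, energies are given in electronic energy at M06-2X/def2-TZVP//B3LYP-D3(BJ)/def2-SVP in the gas phase, unless something else is named, and a barrier is counted from the minimum at the reactant end of the path. The methyl shift has a 40.4 kcal/mol barrier in electronic energy above the minimum at the reactant end of the path at M06-2X/def2-TZVP//B3LYP-D3(BJ)/def2-SVP in the gas phase. The step closes with a reaction energy of -53.9 kcal/mol in electronic energy between the minima at the two ends of the path at M06-2X/def2-TZVP//B3LYP-D3(BJ)/def2-SVP in the gas phase.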